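`[N-:9]=[N+:8]=[O:2].C[C:6](C)=[CH:1]C1CCC1>>C[C:6]1(C)[O:2][N:8]=[N:9][C@H:1]1C1CCC1`

`[N-:9]=[N+:8]=[O:2].CCOC(=O)[CH:1]=[C:6](C)C>>CCOC(=O)[C@H:1]1[N:9]=[N:8][O:2][C:6]1(C)C`

Read from left to right, both reactions drawn here are of one class: each is a 1,3-dipolar cycloaddition of nitrous oxide to an alkene.

The two structures differ at one position: C1 bears a cyclobutyl group in the cyclobutyl member and an ethoxycarbonyl group in the ethoxycarbonyl member. Nitrous oxide is the common partner, a chain of three atoms with N8 in the middle, N9 at one end and O2 at the other. Each alkene partner has a carbon-carbon double bond between C1 and C6. C6 carries two methyl groups, while C1 carries one hydrogen and the varied group. In the cyclobutyl member, a carbon of a four-membered carbocycle is bonded directly to C1. In the ethoxycarbonyl member, the atom bonded to C1 is the carbonyl carbon of an ethyl ester. In both members, two bonds form: O2-C6 and N9-C1. The C6-C1 bond drops to a single bond, as does the O2-N8 bond, and no bond breaks as drawn. The varied group therefore stands on C1, an atom that gains a bond. Each product is a five-membered ring of one oxygen, two nitrogens and two carbons. Its ring runs from O2 through N8, N9, C1 and C6 back to O2, with a double bond between N8 and N9.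

Which barrier is the lower is said only for gaps over 1.0 kcal/mol; a barrier means, for both members, the height above the separated molecules; the numbers compared are barriers at B3LYP-D3(BJ)/def2-SVP in the gas phase; the geometries come from B3LYP-D3(BJ)/def2-SVP for both kinds of energy, the harmonic frequencies from the same level; a zero-point-corrected energy holds the electronic energy and the zero-point energy of the harmonic vibrations.

The barriers in electronic energy are 21.6 kcal/mol for the cyclobutyl member and 24.0 kcal/mol for the ethoxycarbonyl member: the two lie 2.4 kcal/mol apart, and the cyclobutyl member has the lower barrier.

The cyclobutyl member's barrier stands at 22.4 kcal/mol and the ethoxycarbonyl member's at 24.8 kcal/mol in the zero-point-corrected energy: the two lie 2.4 kcal/mol apart, and the cyclobutyl member has the lower barrier.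

Between electronic energy and the zero-point-corrected energy the two barriers move by +0.8 kcal/mol (the cyclobutyl member) and +0.8 kcal/mol (the ethoxycarbonyl member); the gap, the ethoxycarbonyl member's barrier less the cyclobutyl member's, stays at +2.4 kcal/mol: unchanged to the tenth.

For the 107 pairs counted in this class, which 124 reactions make up, by size, the median move is 1.0 kcal/mol for a barrier and 0.1 kcal/mol for a gap, and eight gaps of ten move by 0.2 kcal/mol or less; of the 56 pairs whose gap is called in electronic energy, the order in the zero-point-corrected energy is the same in 54, the reverse in none and too close to call in 2; this pair is among those counted.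

When a further pair of the class is taken up, take the gap in electronic energy as the estimate of the gap in the zero-point-corrected energy, usually to within 0.2 kcal/mol; a single barrier is another matter: its median move, 1.0 kcal/mol, is at least twice the gap's, 0.1 kcal/mol; the 0.2 kcal/mol comes from the spread of the gaps' moves and says nothing of the error of the harmonic treatment.

For this pair the gap's move is 0.0 kcal/mol: within the 0.2 kcal/mol that covers eight cases of ten; the cyclobutyl member has the lower barrier in electronic energy and in the zero-point-corrected energy alike: the order holds.

How often such an estimate holds was counted on some computed cases of the class; for further cases it may hold less often.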